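`CC(=O)O/[CH:2]=[CH:4]/[CH:9]=[CH2:5].C1CC1[CH:6]=[S:1]`

Two reactions, one difference, and I start with the common ground. The partner `[S:1]=[CH:6]C1CC1` is the same in both, with cyclopropyl on C6 and the double bond C6-S1. The diene chain is the same too: C2, C4, C9 and C5 in a row. I write both reactions out, the acetoxy one as `CC(=O)O/[CH:2]=[CH:4]/[CH:9]=[CH2:5].C1CC1[CH:6]=[S:1]>>CC(=O)O[C@@H:2]1[CH:4]=[CH:9][CH2:5][C@H:6](C2CC2)[S:1]1` and the methoxy one as `CO/[CH:2]=[CH:4]/[CH:9]=[CH2:5].C1CC1[CH:6]=[S:1]>>CO[C@H:2]1[CH:4]=[CH:9][CH2:5][C@@H:6](C2CC2)[S:1]1`. Two bonds form in each, C5-C6 and C2-S1, and a ring of six atoms closes. C9-C4 rises to a double bond. C6-S1 drops to a single bond, as do C2-C4 and C5-C9.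

Now the difference. It is the group on C2: acetoxy in one member, methoxy in the other. That group sits directly on a reacting atom, the diene end that takes up S1. I have four questions. How high is each barrier? What happens at C2-S1? Does C5-C6, at the other end of the diene, show any difference? Where does each step end?

I need a convention for the energies: energies are given in electronic energy at ωB97M-V/def2-TZVP//B3LYP-D3(BJ)/def2-SVP in the gas phase and a barrier is counted from the separated molecules, unless something else is named. Now the barrier: going from the methoxy member to the acetoxy member raises the barrier in electronic energy above the separated molecules at ωB97M-V/def2-TZVP//B3LYP-D3(BJ)/def2-SVP in the gas phase by 1.7 kcal/mol, from 9.8 kcal/mol to 11.5 kcal/mol.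

On to the transition states, one member beside the other. By bond order is meant the Wiberg bond order in the IAO basis, by charge the IAO charge, at B3LYP-D3(BJ)/def2-SVP. In each member the reacting atoms form a ring of six, endo with cyclopropyl as the reference group. As for position on the path, the transition state is early in both members.

I begin at the changed atom. The bond there is C2-S1. In the optimised structures, C2-S1 at the transition state of the acetoxy member, 2.64 Å, is shorter than that bond at the transition state of the methoxy member, 2.76 Å. What charge sits on each end of that bond? The charge on C2 at the transition state of the methoxy member, 0.12 e, is more positive than that at the transition state of the acetoxy member, 0.09 e. At the other end, the charge on S1 at the transition state of the methoxy member, -0.21 e, is more negative than that at the transition state of the acetoxy member, -0.14 e.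

Now I go to the other end of the diene, to C5-C6. The calculation settles this one plainly: the two members are about the same in the C5-C6 distance, the charge on C5 and the charge on C6, all at the transition state.

How evenly do the two new bonds advance in the methoxy member? Here C5-C6 is further along than C2-S1 at the transition state of the methoxy member.

I still owe the end of the step. Comparing the two products with their starting molecules, the reaction energy in electronic energy between the separate, relaxed molecules of the two sides at ωB97M-V/def2-TZVP//B3LYP-D3(BJ)/def2-SVP in the gas phase for the methoxy member, -37.1 kcal/mol, is higher than that for the acetoxy member, -40.6 kcal/mol.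

Does the barrier go along with the C2-S1 distance at the transition state?

In this pair the lower barrier in electronic energy above the separated molecules at ωB97M-V/def2-TZVP//B3LYP-D3(BJ)/def2-SVP in the gas phase goes with the longer C2-S1 distance at the transition state.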